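Looking at `C[BH-:5](C)[O+:6]=[CH:1]C1CC1>>C[B:5](C)[O:6][CH2:1]C1CC1`, the forecaster reasoned that the formal charges on B5 and O6 would vanish in this step. As drawn, from left to right, this step is a hydride shift from boron to carbon in the Lewis adduct of a borane and a carbonyl compound.

The drawing fixes the atoms involved. In the reactant, B5 bears two methyl groups and H5, and it carries a formal negative charge. O6 is bound to B5, carries a formal positive charge and is double-bonded to C1. C1 bears one hydrogen of its own besides the cyclopropyl group. The cyclopropane ring, three carbons as drawn, stands apart from the bonds that change. In the product the former H5 sits on C1, the B5-H5 bond is lost, the H5-C1 bond is new, and C1-O6 drops to a single bond. Both formal charges are gone from the drawing.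

The forecaster reasoned that a weak boron-hydrogen bond would be traded for a stronger carbon-hydrogen bond. It concluded that the step should be strongly favourable. The cyclic arrangement of boron, oxygen, carbon and hydrogen was expected to be the main source of the barrier. The methyl groups on boron should make the hydride readier to leave, and the cyclopropyl group should slightly temper the electrophilicity of C1. The forecaster judged the height of the barrier from the strong driving force and the preorganized geometry. It expected an early transition state. It expected B5-H5 to be stretched only modestly and H5-C1 to be still long, with H5 closer to B5 than to C1.

Now the energies. Energies are given in electronic energy at ωB97M-V/def2-TZVP//B3LYP-D3(BJ)/def2-SVP in the gas phase, unless something else is named, and a barrier is counted from the reactant at its lowest located minimum. The saddle point has a single imaginary frequency of 297i cm-1, and the path runs in one stage. For the overall step the calculation has a reaction energy in electronic energy between the separate, relaxed molecules of the two sides at ωB97M-V/def2-TZVP//B3LYP-D3(BJ)/def2-SVP in the gas phase that comes to -40.7 kcal/mol. The climb to the saddle point comes out as a 12.9 kcal/mol barrier in electronic energy above the reactant at its lowest located minimum at ωB97M-V/def2-TZVP//B3LYP-D3(BJ)/def2-SVP in the gas phase. The blind forecast of 8.0 kcal/mol for the barrier in electronic energy above the reactant at its lowest located minimum at ωB97M-V/def2-TZVP//B3LYP-D3(BJ)/def2-SVP in the gas phase was 4.9 kcal/mol too low.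

The geometry comes next, beginning with the bond that forms. Its path ends at an H5-C1 distance of 1.11 Å at the product end of the path and passes through an H5-C1 distance of 1.93 Å at the transition state. The forecast of 1.50 Å for H5-C1 was 0.43 Å too short.

For the bond that breaks, the optimised path starts from a B5-H5 distance of 1.24 Å at the reactant end of the path and passes through a B5-H5 distance of 1.26 Å at the transition state. The forecast of 1.35 Å for B5-H5 was 0.09 Å too long, which counts as a hit.

Lengths leave open how much bonding each contact holds, and for that the electronic structure is needed. The charges are IAO charges and the bond orders are of Wiberg's kind, in the IAO basis, at B3LYP-D3(BJ)/def2-SVP. The saddle point carries H5-C1 with a bond order of 0.11 at the transition state and B5-H5 with a bond order of 0.78. The two bonds of the ring atoms to O6 show C1-O6 with a bond order of 1.44 and B5-O6 with a bond order of 0.51. In the motion across the saddle, H5-C1 makes up 98% of the stretching of the two forming and breaking bonds in the imaginary mode, and B5-H5 makes up 2% of the stretching of the two forming and breaking bonds in the imaginary mode. Measured along the bond orders, H5-C1 has made 11% of its change in bond order at the transition state, and B5-H5 has made 17% of its change in bond order. The two forming and breaking bonds have made 14% of their change in bond order on average. The blind forecast that the transition state would be early holds: the transition state is early.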